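In `CC(=O)O[C:3](=[CH2:1])[CH2:6][O:7][C:5](N(C)C)=[S:9]>>CC(=O)O[C:3]([CH2:1][S:9][C:5](N(C)C)=[O:7])=[CH2:6]`, the bond S9-C1 has to be made and the bond O7-C6 has to be broken. The step drawn here, read from left to right, is a concerted [3,3] rearrangement of an O-allylic thiono compound to the S-allylic thiolo compound. In the reactant, C3 carries an acetoxy group through its ester oxygen, stands in a double bond to the terminal methylene C1, and is joined by a single bond to the methylene C6. C6 bears O7, which links it to C5, a carbon that carries a dimethylamino group and a double bond to S9. The atoms S9, C5, O7, C6, C3 and C1 make up an open chain with S9 and C1 at its two ends, and at the saddle point these six atoms form a ring, chair in shape. S9-C5 drops to a single bond, C5-O7 rises to a double bond, C3-C1 drops to a single bond, and C6-C3 rises to a double bond. In the product, C1 bears S9, which links it to C5, now a carbonyl carbon, and C6 is the terminal methylene on C3. On geometries from B3LYP-D3(BJ)/def2-SVP throughout: electronic energies in the gas phase, with barriers from the reactant at its lowest located minimum. This step's barrier reads 37.3 kcal/mol at M06-2X/def2-TZVP and 36.3 kcal/mol at ωB97M-V/def2-TZVP, a move by -1.0 kcal/mol. That move has a median of -1.1 kcal/mol in its class (201 steps computed alike) and runs from -1.5 kcal/mol to -0.6 kcal/mol in eight of ten: this step lies inside that span. What carries over to a next step computed alike is the barrier at M06-2X/def2-TZVP plus the class's median, with an allowance of 0.5 kcal/mol, as an estimate of the barrier at ωB97M-V/def2-TZVP: eight of ten or more of the counted steps lay inside. With nothing added this step's barriers at M06-2X/def2-TZVP and at ωB97M-V/def2-TZVP lie 1.0 kcal/mol apart; adding the median gives 36.2 kcal/mol and leaves 0.1 kcal/mol: within the allowance. This step is itself among the 201 steps counted.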